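What could the forecaster see, and what not? It saw the drawn reaction, `Fc1ccc([C:6]#[C:7][CH2:5][O:3][CH:2]=[CH2:8])cc1>>Fc1ccc([C:6]([CH2:8][CH:2]=[O:3])=[C:7]=[CH2:5])cc1`, the bonds that change, and what was asked. It saw no energy, no distance and no bond order.

The drawing itself says a good deal. In `Fc1ccc([C:6]#[C:7][CH2:5][O:3][CH:2]=[CH2:8])cc1` the oxygen O3 links the vinyl group, C2 and C8, to the methylene carbon C5, and C5 hangs on the alkyne carbon C7. The other alkyne carbon, C6, carries the fluorophenyl ring. In `Fc1ccc([C:6]([CH2:8][CH:2]=[O:3])=[C:7]=[CH2:5])cc1` the vinyl end C8 is bonded to C6, O3 belongs to an aldehyde, and C5, C7 and C6 make up an allene. C8-C6 forms and O3-C5 breaks. C2-O3 rises to a double bond, and so does C5-C7. C8-C2 drops to a single bond, and C7-C6 drops to a double bond. The reacting atoms O3, C2, C8, C6, C7 and C5 close a ring of six atoms at the saddle point.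

From this the forecaster reasoned toward four commitments. It pictured a single pericyclic shift through that ring. The forecaster argued that the aryl ring on C6 should take up some of the character developing there, so the barrier should come out a little under that of an unsubstituted parent. The para fluorine was thought to change almost nothing. The forecaster judged that making an aldehyde and an allene should release energy, so the transition state should not sit late. It reasoned that the alkyne geometry should keep the new carbon-carbon contact long, while the carbon-oxygen bond should be moderately stretched. To the forecaster both partial bonds would stand roughly midway, and so its guess for the position was central.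

What has to be known first? The geometry at the saddle point, beginning with the new bond. The optimised structure has C8-C6 measuring 2.25 Å at the transition state, on its way to C8-C6 measuring 1.52 Å at the product end of the path. On this distance, the blind forecast of 2.25 Å for C8-C6 at the transition state came out exactly right, which counts as a hit. And the bond that is given up? It starts with O3-C5 measuring 1.42 Å at the reactant end of the path, and the saddle point shows O3-C5 measuring 1.86 Å at the transition state. The forecast of 1.93 Å for O3-C5 came out 0.07 Å too long, which counts as a hit.

Lengths alone do not tell how far a bond has changed; that takes bond orders, and these need a definition: bond orders are Wiberg bond orders in the IAO basis and charges are IAO charges, at B3LYP-D3(BJ)/def2-SVP. By this count, C8-C6 has covered 31% of the way to its product bond order at the transition state, and O3-C5 has covered 50% of the way to its product bond order. The two bonds carry a C8-C6 bond order of 0.31 and an O3-C5 bond order of 0.47. How do the rest of the ring bonds stand? The calculation finds a C2-O3 bond order of 1.38, a C5-C7 bond order of 1.40 and a C8-C2 bond order of 1.51, and the former triple bond shows a C7-C6 bond order of 2.33. Is there any pause on the way? In the calculation, along the path the bonds change in one stage. Then the average: on average the two forming and breaking bonds stand at 41% of their change in bond order at the transition state. Regarding where the saddle point lies, the blind forecast that the transition state would be central holds: this is a central transition state.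

Does charge pile up on the atoms that part? The oxygen goes from O3 with a charge of -0.33 e at the reactant end of the path to O3 with a charge of -0.40 e at the transition state. Its partner goes from C5 with a charge of -0.05 e at the reactant end of the path to C5 with a charge of -0.13 e at the transition state.

Now the energies, which need a convention: unless something else is named, an energy here is an enthalpy at ωB97M-V/def2-TZVP on geometries from B3LYP-D3(BJ)/def2-SVP in the gas phase, and a barrier is counted from the minimum at the reactant end of the path. What does the step yield? The computed value is a -21.0 kcal/mol reaction energy in enthalpy between the minima at the two ends of the path at ωB97M-V/def2-TZVP//B3LYP-D3(BJ)/def2-SVP in the gas phase. Does a surrounding medium matter for the climb? For the polar case, going from the gas phase to the SMD (solvation model based on density) continuum model of acetonitrile at B3LYP-D3(BJ)/def2-SVP, in electronic energy, moves the barrier, counted from the minimum at the reactant end of the path, by 0.5 kcal/mol, which counts as about the same. How much hangs on the method? Here, keeping the structures of the saddle point and of the minima on both sides as B3LYP-D3(BJ)/def2-SVP gave them, the barrier in enthalpy above the minimum at the reactant end of the path in the gas phase is 26.0 kcal/mol at B3LYP-D3(BJ)/def2-SVP, 23.2 kcal/mol at B3LYP-D3(BJ)/6-31G(d), 24.7 kcal/mol at B3LYP-D3(BJ)/def2-TZVP, 28.1 kcal/mol at PBE0-D3(BJ)/def2-SVP and 30.7 kcal/mol at ωB97M-V/def2-TZVP. For the height of the climb, the blind forecast of 28.5 kcal/mol for the barrier in enthalpy above the minimum at the reactant end of the path at ωB97M-V/def2-TZVP//B3LYP-D3(BJ)/def2-SVP in the gas phase came out 2.2 kcal/mol too low.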